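Which bonds have to be made and broken in `C[C:4]([N+](=O)[O-])=[CH2:9].Fc1c(F)c(F)c([C:6](=[O:2])[O:7][OH:5])c(F)c1F>>C[C@:4]1([N+](=O)[O-])[CH2:9][O:5]1.Fc1c(F)c(F)c([C:6]([OH:2])=[O:7])c(F)c1F`? C9-O5, C4-O5 and H5-O2 form, while O5-H5 and O5-O7 break. The step drawn here, read from left to right, is an epoxidation of an alkene by a peracid (the Prilezhaev reaction).

The drawn structures carry the rest of the reading. In the alkene, C4 bears the methyl group and the nitro group, and C9 is a methylene end. In the peracid, O5 is bonded to O7 and to H5, and C6 joins the carbonyl oxygen O2 to O7. The ring with its five fluorine atoms takes no part in the drawn changes. O5 ends up bonded to both alkene carbons, and C9-C4 drops to a single bond. The product `C[C@:4]1([N+](=O)[O-])[CH2:9][O:5]1` holds a three-membered ring of C4, C9 and O5. On the other side, H5 passes to O2, O7-C6 rises to a double bond and C6-O2 drops to a single bond, which leaves the acid `O=C(O)c1c(F)c(F)c(F)c(F)c1F`.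

How high does the saddle point of this step lie, and how far does that number differ from level to level? How much energy separates the two sides? The saddle point and the minima on both sides were optimised at B3LYP-D3(BJ)/def2-SVP, and each further level named here is a single point on those geometries. What follows is electronic energy at B3LYP-D3(BJ)/def2-SVP in the gas phase wherever nothing else is named, with each barrier counted from the separated molecules.

Three further levels stand beside the geometry's own. The first of them differs from it in basis set and in the dispersion term. Going from B3LYP-D3(BJ)/def2-SVP to B3LYP/6-31G(d)//B3LYP-D3(BJ)/def2-SVP, in electronic energy in the gas phase, raises the barrier, counted from the separated molecules, by 3.0 kcal/mol. The second keeps the basis set and the dispersion term and takes another functional. Going from B3LYP-D3(BJ)/def2-SVP to PBE0-D3(BJ)/def2-SVP//B3LYP-D3(BJ)/def2-SVP, in electronic energy in the gas phase, raises the barrier, counted from the separated molecules, by 3.2 kcal/mol. The third differs in functional, basis set and dispersion term. Going from B3LYP-D3(BJ)/def2-SVP to M06-2X/def2-TZVP//B3LYP-D3(BJ)/def2-SVP, in electronic energy in the gas phase, raises the barrier, counted from the separated molecules, by 15.4 kcal/mol.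

Now the barriers themselves. All three shifts start from a barrier of 14.9 kcal/mol in electronic energy above the separated molecules at B3LYP-D3(BJ)/def2-SVP in the gas phase. The first single point yields a barrier of 17.9 kcal/mol in electronic energy above the separated molecules at B3LYP/6-31G(d)//B3LYP-D3(BJ)/def2-SVP in the gas phase. Next stands a barrier of 18.1 kcal/mol in electronic energy above the separated molecules at PBE0-D3(BJ)/def2-SVP//B3LYP-D3(BJ)/def2-SVP in the gas phase. The third single point comes to a barrier of 30.3 kcal/mol in electronic energy above the separated molecules at M06-2X/def2-TZVP//B3LYP-D3(BJ)/def2-SVP in the gas phase.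

There remains the energy between the two sides of the step. The calculation opens with a reaction energy of -48.9 kcal/mol in electronic energy between the separate, relaxed molecules of the two sides at B3LYP-D3(BJ)/def2-SVP in the gas phase. The first single point yields a reaction energy of -46.6 kcal/mol in electronic energy between the separate, relaxed molecules of the two sides at B3LYP/6-31G(d)//B3LYP-D3(BJ)/def2-SVP in the gas phase. Next stands a reaction energy of -54.6 kcal/mol in electronic energy between the separate, relaxed molecules of the two sides at PBE0-D3(BJ)/def2-SVP//B3LYP-D3(BJ)/def2-SVP in the gas phase. The third single point comes to a reaction energy of -54.3 kcal/mol in electronic energy between the separate, relaxed molecules of the two sides at M06-2X/def2-TZVP//B3LYP-D3(BJ)/def2-SVP in the gas phase. Outside that comparison, ωB97M-V/def2-TZVP, which benchmarks usually find more accurate, gives this step a barrier of 26.0 kcal/mol on the same geometries. ωB97M-V/def2-TZVP also gives this step a reaction energy of -51.0 kcal/mol, though there it is not clearly the better level.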